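If one saddle point can be quoted with several barriers, which number is the barrier of this ring opening?

Let us take it from the structures, with the step as drawn in front of us, `C[Si](C)(C)C[C:5]1=[CH:7][C:3](=O)[C:1]1(C)C>>C[Si](C)(C)C[C:5](=[C:1](C)C)[CH:7]=[C:3]=O`, and begin with the bonds. One bond breaks: C3-C1 is lost. Around it the drawing rearranges: C3-C7 rises to a double bond, C5-C1 rises to a double bond, and C7-C5 drops to a single bond. The atoms stay the same, so reactant and product are isomers. The reactant, `C[C:1]1(C)[C:3](=O)[CH:7]=[C:5]1C[Si](C)(C)C`, holds a four-membered ring. Its ring carbon C1 carries two methyl groups, C3 carries the carbonyl oxygen, and C5 carries a trimethylsilylmethyl group. In the product, `C[C:1](C)=[C:5]([CH:7]=[C:3]=O)C[Si](C)(C)C`, the ring is gone, and C3 is doubly bonded to C7 and to the oxygen.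

As drawn, from left to right, this step is an electrocyclic ring opening of a cyclobutenone to a vinylketene.

So what is open? How high does the saddle point between these two structures stand above the reactant? Does that height change when the same geometries are handed to another method of computing the energy? What does a surrounding continuum do to it? And where does the step end, measured from its start?

Each quoted number needs its terms named. In this answer, the level is ωB97M-V/def2-TZVP//B3LYP-D3(BJ)/def2-SVP in the gas phase and the energies are given in electronic energy, unless something else is named; a barrier is counted from the reactant at its lowest located minimum. On those terms, the ring opening has a barrier in electronic energy above the reactant at its lowest located minimum at ωB97M-V/def2-TZVP//B3LYP-D3(BJ)/def2-SVP in the gas phase that comes to 31.5 kcal/mol. That is one correct answer to your question, and the same saddle point carries others.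

Now keep the geometries fixed and change only the method. Side by side, the barrier in electronic energy above the reactant at its lowest located minimum in the gas phase, always with the saddle point and the minima on both sides as optimised at B3LYP-D3(BJ)/def2-SVP, comes to 28.2 kcal/mol at B3LYP-D3(BJ)/def2-SVP, 29.7 kcal/mol at B3LYP/6-31G(d), 28.2 kcal/mol at B3LYP-D3(BJ)/6-31G(d), 30.8 kcal/mol at PBE0-D3(BJ)/def2-SVP and 31.5 kcal/mol at ωB97M-V/def2-TZVP. Each of these can also be read against the level the geometries came from. First, going from B3LYP-D3(BJ)/def2-SVP to B3LYP/6-31G(d)//B3LYP-D3(BJ)/def2-SVP, in electronic energy in the gas phase, raises the barrier, counted from the reactant at its lowest located minimum, by 1.5 kcal/mol. Next, going from B3LYP-D3(BJ)/def2-SVP to B3LYP-D3(BJ)/6-31G(d)//B3LYP-D3(BJ)/def2-SVP, in electronic energy in the gas phase, moves the barrier, counted from the reactant at its lowest located minimum, by 0.0 kcal/mol, which counts as about the same. And for the third comparison, going from B3LYP-D3(BJ)/def2-SVP to PBE0-D3(BJ)/def2-SVP//B3LYP-D3(BJ)/def2-SVP, in electronic energy in the gas phase, raises the barrier, counted from the reactant at its lowest located minimum, by 2.6 kcal/mol.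

The medium is the last thing to vary, with two continuum models for each of two solvents. Take the first solvent under both models. Going from the gas phase to a conductor-like polarizable continuum model of toluene at B3LYP-D3(BJ)/def2-SVP, in electronic energy, raises the barrier, counted from the reactant at its lowest located minimum, by 1.2 kcal/mol. With its other model, going from the gas phase to the SMD (solvation model based on density) continuum model of toluene at B3LYP-D3(BJ)/def2-SVP, in electronic energy, raises the barrier, counted from the reactant at its lowest located minimum, by 1.3 kcal/mol. Now the second solvent. Going from the gas phase to a conductor-like polarizable continuum model of acetonitrile at B3LYP-D3(BJ)/def2-SVP, in electronic energy, raises the barrier, counted from the reactant at its lowest located minimum, by 2.2 kcal/mol. With its other model, going from the gas phase to the SMD (solvation model based on density) continuum model of acetonitrile at B3LYP-D3(BJ)/def2-SVP, in electronic energy, raises the barrier, counted from the reactant at its lowest located minimum, by 2.2 kcal/mol.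

Finally, where does the step lead? The opening has a reaction energy in electronic energy between the minima at the two ends of the path at B3LYP-D3(BJ)/def2-SVP in the gas phase that comes to 2.1 kcal/mol. The step has a reaction energy in electronic energy between the minima at the two ends of the path at ωB97M-V/def2-TZVP//B3LYP-D3(BJ)/def2-SVP in the gas phase that comes to 4.3 kcal/mol.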